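In `C/[CH:9]=[N+:2](/C)[O-:7].FC(F)(F)[C:3]#[CH:6]>>C[C@H:9]1[N:2](C)[O:7][C:3](C(F)(F)F)=[CH:6]1` the bonds to be made are C9-C6 and O7-C3, and the multiple bonds that have to give way are C9-N2 and C6-C3. The step drawn here, read from left to right, is a 1,3-dipolar cycloaddition of a nitrone to an alkyne. The nitrone carries its carbon-nitrogen double bond between C9 and N2. C9 bears one hydrogen and a methyl group. N2 bears a second methyl group and O7, and the drawing places a formal positive charge on N2 and a formal negative charge on O7. The chain C9, N2, O7 therefore offers a carbon end and an oxygen end to the alkyne. The alkyne is a terminal one: C6 bears a hydrogen, and C3 bears the trifluoromethyl group. The triple bond between these two carbons is the one multiple bond of this molecule. The labels fix the orientation of the addition. The carbon end of the nitrone, C9, joins C6, the alkyne carbon with the hydrogen, and the oxygen end, O7, joins C3, the alkyne carbon with the trifluoromethyl group. C9-N2 drops to a single bond, and C6-C3 becomes a double bond. The drawn product is neutral, and what is new in it is a five-membered ring of C9, N2, O7, C3 and C6. C9 now bears a hydrogen, a methyl group, N2 and C6, which makes it a stereocentre, drawn in one configuration. O7 now links N2 to C3, and the ring's double bond joins C3, with its trifluoromethyl group, to C6, with its hydrogen. Both barriers are electronic energies in the gas phase, counted from the separated molecules, on geometries from B3LYP-D3(BJ)/def2-SVP. This step's barrier is 10.7 kcal/mol at M06-2X/def2-TZVP and 9.8 kcal/mol at ωB97M-V/def2-TZVP: it moves by -0.9 kcal/mol. Its class, 194 steps computed alike, has a median of -1.2 kcal/mol for that change, with eight of ten from -1.9 kcal/mol to -0.8 kcal/mol: this step lies inside that span. In eight of ten or more of these steps the class's median, added to the barrier at M06-2X/def2-TZVP, gave the barrier at ωB97M-V/def2-TZVP to within 0.7 kcal/mol: on a next step of the class computed alike allow for that much. For this step too the sum came within the allowance: 9.5 kcal/mol, 0.3 kcal/mol from its barrier at ωB97M-V/def2-TZVP.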